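I start with the bonds to make and break in `C[C:3](/[CH:1]=[CH:8]/Oc1ccccc1)=[N+:7]=[N-:5]>>C[C:3]1=[CH:1][C@@H:8](Oc2ccccc2)[N:5]=[N:7]1`. C8-N5 forms. No bond breaks as drawn. That is my count, and I commit to it: one new bond, and the rest is a reshuffling of the drawn bonds along the chain. C1-C3 rises to a double bond. C8-C1 drops to a single bond. C3-N7 drops to a single bond.

Now I read the chain atom by atom. C3 carries the methyl group, is joined to C1, and holds N7 by a double bond. N7 carries a positive formal charge. N5 stands at the end of the chain and carries a negative formal charge. C1 bears one hydrogen and is joined to C8 by a double bond. C8 bears one hydrogen and the phenoxy group. The oxygen of that group stays on C8, and its benzene ring is untouched.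

N5 bonds to C8, so a ring closes. I walk round it: C3, C1, C8, N5, N7, and back to C3. The drawn product holds a five-membered ring and a second ring, the benzene ring, outside it. In the product C8 is a stereocentre, and N7 and N5 have lost their formal charges. As drawn, from left to right, this step is a 1,5-electrocyclisation of a vinyldiazo compound to a 3H-pyrazole.

I fix my terms now. Unless something else is named, barriers are counted from the minimum at the reactant end of the path and given in electronic energy, in the gas phase, at B3LYP-D3(BJ)/def2-SVP. Also, by bond order is meant the Wiberg bond order in the IAO basis. The path has a single stage.

I watch C8-N5 from the reactant side. 26% of the way along the stretch of the path in which the bonds change, the electronic energy at B3LYP-D3(BJ)/def2-SVP in the gas phase lies 20.5 kcal/mol above the minimum at the reactant end of the path; C8-N5 measures 2.38 Å (bond order 0.28).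

How high is the top of the climb? The calculation gives a 20.9 kcal/mol barrier at B3LYP-D3(BJ)/def2-SVP in the gas phase, in electronic energy, above the minimum at the reactant end of the path. Next to it stands a 21.7 kcal/mol barrier at ωB97M-V/def2-TZVP//B3LYP-D3(BJ)/def2-SVP in the gas phase, in electronic energy, above the minimum at the reactant end of the path.

Where does the transition state lie? The transition state lies at 32% of the stretch of the path in which the bonds change.

How far has the bond change come at that saddle point? Judged by how far the bond change has come at the transition state, 33% (under 40% early, over 60% late), the transition state is early; the per cent of the stretch says where it lies on the way, which is another measure.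

At what point of the stretch is the new bond half made? C8-N5 is half changed at 45% of the stretch of the path in which the bonds change.

I return to C8-N5. 77% of the way along the stretch of the path in which the bonds change, the electronic energy at B3LYP-D3(BJ)/def2-SVP in the gas phase lies 9.6 kcal/mol above the minimum at the reactant end of the path; C8-N5 measures 1.77 Å (bond order 0.77).

At 77% of that stretch the path is not yet at its end: the energy there lies 15.1 kcal/mol above the minimum at the product end of the path. The step has a -5.5 kcal/mol reaction energy at B3LYP-D3(BJ)/def2-SVP in the gas phase, in electronic energy, between the minima at the two ends of the path. On the same geometries the more reliable ωB97M-V/def2-TZVP gives this step a reaction energy of -14.1 kcal/mol.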